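Bond to make in `CC[N+:7](=[CH2:8])[C-:6](C#N)[C:4](C1CC1)=[O:3]>>CC[N:7]1[CH2:8][O:3][C:4](C2CC2)=[C:6]1C#N`: C8-O3, a new link from the methylene carbon to the acyl oxygen. As drawn, from left to right, this step is a ring closure of an acyl azomethine ylide to a 4-oxazoline.

Left side, for my own reference: `[CH2:8]=[N+:7](CC)[C-:6](C#N)[C:4](=[O:3])C1CC1`, one open-chain molecule with two formal charges, plus on N7 and minus on C6. N7 and C8 share a double bond there, with C8 a terminal methylene carbon carrying two hydrogens. C4 and O3 are the ketone carbonyl, and C4 is tied to C6 by a single bond.

Right side: `CC[N:7]1[CH2:8][O:3][C:4](C2CC2)=[C:6]1C#N`, one neutral molecule with a five-membered ring made of N7, C8, O3, C4 and C6. Nothing is broken outright, but the drawn double bonds of the left side are gone. N7-C8 drops to a single bond. C4-O3 drops to a single bond, which leaves O3 as a ring ether oxygen between C4 and C8. C6-C4 rises to a double bond, the one double bond in the ring, and the formal charges on N7 and C6 are gone as well.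

Substituents at the reacting atoms: the cyano group sits on C6 and the cyclopropyl group on C4, one at each end of the new double bond. The ethyl group sits on N7.

Everything here is at B3LYP-D3(BJ)/def2-SVP in the gas phase, the geometries and harmonic frequencies too; both reaction energies are differences between the reactant and the product, each at its lowest located minimum, product side less reactant side; in this class one molecule becomes another; for the free energies every species is an ideal gas at 1 atm and 298.15 K; the entropy term is minus the temperature times the change of entropy, product side less reactant side, a plus sign for entropy lost. This step's reaction energy is -1.4 kcal/mol in electronic energy and 0.1 kcal/mol in free energy: a correction of +1.5 kcal/mol. +0.8 kcal/mol is the entropy term by itself: with the count of molecules unchanged, translation carries over and rotation nearly so; what is left of the correction, +0.7 kcal/mol, is zero-point energy and thermal enthalpy. For the 17,607 computed steps of whatever class in which one molecule becomes another, the largest with 26 non-hydrogen atoms, the correction has a median of +0.1 kcal/mol, and four in five lie between -1.6 kcal/mol and +3.1 kcal/mol; without a class to go by, the rule by the count of molecules gives the estimate: the electronic reaction energy itself, with a margin of 3.0 kcal/mol. Within the class, over 55 counted steps, the correction has its median at +1.3 kcal/mol; +0.8 kcal/mol to +1.8 kcal/mol holds four of five; the step told here stands inside that range. To estimate the reaction energy in free energy of a further step of this class, add 1.3 kcal/mol to its electronic reaction energy and allow a margin of 0.5 kcal/mol, and at least four in five of the counted corrections lie that near the median; the two margins come from how far the corrections scatter; the error of the level itself is in neither. Here the rule by the count of molecules leaves -1.4 kcal/mol as it stands, and the calculation gives 0.1 kcal/mol: a gap of 1.5 kcal/mol, inside that rule's margin of 3.0 kcal/mol. By the class's rule the estimate is -1.4 kcal/mol plus 1.3 kcal/mol, or -0.1 kcal/mol: a gap of 0.2 kcal/mol to the computed 0.1 kcal/mol, inside that rule's margin of 0.5 kcal/mol; on this step the class's rule is the closer of the two. With the geometries unchanged, a better level, ωB97M-V/def2-TZVP, gives this step an electronic reaction energy of -7.3 kcal/mol. In free energy that makes -5.8 kcal/mol, which is downhill, not uphill.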